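Look at the starting molecule, `C=[CH:1][C:9](N)(OC)[N:8]=[C:7]=O`, and take stock of what hangs on the reacting atoms. C9 is a saturated carbon carrying four different groups: the vinyl group through C1, an amino group, a methoxy group, and the nitrogen N8 of an isocyanate. N8 is doubly bonded to C7, and C7 in turn is doubly bonded to the terminal oxygen. Now look at the product, `C=[CH:1][C:7](=O)/[N:8]=[C:9](\N)OC`. Where has the vinyl group gone? It sits on C7, which is now a carbonyl carbon, while C9 keeps its amino and methoxy groups. So the bookkeeping reads like this: C9-C1 breaks and C7-C1 forms. Along the chain, C7-N8 drops to a single bond and C9-N8 rises to a double bond. The vinyl carbon moves from one neighbour of N8 to the other.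

Which atoms take part at the saddle point? C1, C9, N8 and C7, and there the reacting atoms form a ring of four atoms.

The saddle point and the minima on both sides were optimised at B3LYP-D3(BJ)/def2-SVP, and the other levels are single points on those geometries. Before any energy, you need the convention: what follows is electronic energy at B3LYP-D3(BJ)/def2-SVP in the gas phase wherever nothing else is named, with each barrier counted from the minimum at the reactant end of the path.

Two questions are open. What does leaving out the dispersion correction do to the barrier of this step? And what does going to the other named level do to it?

Take the shifts in that order. For the uncorrected variant, in electronic energy in the gas phase, the change from B3LYP-D3(BJ)/def2-SVP to B3LYP/def2-SVP//B3LYP-D3(BJ)/def2-SVP moves the barrier, counted from the minimum at the reactant end of the path, by 0.4 kcal/mol, which counts as about the same. For the remaining level, in electronic energy in the gas phase, the change from B3LYP-D3(BJ)/def2-SVP to M06-2X/def2-TZVP//B3LYP-D3(BJ)/def2-SVP raises the barrier, counted from the minimum at the reactant end of the path, by 3.7 kcal/mol.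

How high, then, is the climb for the vinyl shift itself? As the calculation has it, the barrier in electronic energy above the minimum at the reactant end of the path in the gas phase, always with the saddle point and the minima on both sides as optimised at B3LYP-D3(BJ)/def2-SVP, comes to 51.0 kcal/mol at B3LYP-D3(BJ)/def2-SVP, 51.4 kcal/mol at B3LYP/def2-SVP and 54.7 kcal/mol at M06-2X/def2-TZVP.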